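`C[C:9]([CH:3]=[CH2:4])=[CH2:6].N#C/[CH:2]=[CH:1]/Cl>>C[C:9]1=[CH:3][CH2:4][C@H:1](Cl)[C@@H:2](C#N)[CH2:6]1`

`CCC[C:9]([CH:3]=[CH2:4])=[CH2:6].N#C/[CH:2]=[CH:1]/Cl>>CCC[C:9]1=[CH:3][CH2:4][C@@H:1](Cl)[C@H:2](C#N)[CH2:6]1`

Read from left to right, both reactions drawn here are of one class: each is a Diels-Alder reaction.

What stays the same in the methyl member and the propyl member is the partner that carries the chlorine and the cyano group: an alkene with the chlorine on C1 and the cyano group on C2. It meets a conjugated diene whose carbon chain runs C4, C3, C9, C6, with double bonds at C4-C3 and C9-C6. In both members two new bonds form, C4-C1 and C6-C2, and no bond breaks outright. C4-C3, C9-C6 and C1-C2 each drop to a single bond, and C3-C9 rises to a double bond. The one group that differs stands on C9: a methyl group in the methyl member, an unbranched propyl chain in the propyl member. C9 is an inner carbon of the diene. It forms no new bond itself, and it is bonded to C6, a terminal carbon that does form one. Each product is a cyclohexene with the ring atoms C1, C2, C6, C9, C3 and C4. The chlorine and the cyano group stand on the neighbouring ring carbons C1 and C2, and the member's alkyl group stands on the ring alkene carbon C9.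

Two barriers that lie 1.0 kcal/mol or less apart count as too close to call; the barriers are told in electronic energy, in the gas phase; the two barriers have one kind of zero: the separated molecules; one set of geometries, from B3LYP-D3(BJ)/def2-SVP, serves both levels.

The barriers at B3LYP-D3(BJ)/def2-SVP are 14.1 kcal/mol for the methyl member and 12.3 kcal/mol for the propyl member: the two lie 1.8 kcal/mol apart, and the propyl member has the lower barrier.

At B3LYP-D3(BJ)/def2-TZVP the barrier is 17.5 kcal/mol for the methyl member and 15.9 kcal/mol for the propyl member; the gap is 1.6 kcal/mol, and the lower barrier is the propyl member's.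

The barriers move by +3.4 kcal/mol for the methyl member and by +3.6 kcal/mol for the propyl member between B3LYP-D3(BJ)/def2-SVP and B3LYP-D3(BJ)/def2-TZVP; the gap, the propyl member's barrier less the methyl member's, goes from -1.8 kcal/mol to -1.6 kcal/mol: a move of 0.2 kcal/mol.

Over 3,505 counted pairs, made of 3,749 reactions of this class, the same change of level moves a barrier by 4.1 kcal/mol in the median and a pair's gap by 0.3 kcal/mol, sizes without sign; eight of ten gaps move by 0.7 kcal/mol or less; where the gap is called at B3LYP-D3(BJ)/def2-SVP, in 2,051 pairs, the order holds at B3LYP-D3(BJ)/def2-TZVP in 1,809, turns in 2 and is too close to call in 240; the count holds this pair too.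

Turning to a further pair of the class, the gap at B3LYP-D3(BJ)/def2-SVP stands for the gap at B3LYP-D3(BJ)/def2-TZVP, give or take 0.7 kcal/mol in eight cases of ten; the barriers themselves move at least twice as far: 4.1 kcal/mol in the median against 0.3 kcal/mol; how true either level is lies outside these numbers.

The gap of this pair moves by 0.2 kcal/mol, which lies within the 0.7 kcal/mol of eight in ten; the pair's order holds: the propyl member has the lower barrier at B3LYP-D3(BJ)/def2-SVP and at B3LYP-D3(BJ)/def2-TZVP.

How often such an estimate holds was counted on some computed cases of the class; for further cases it may hold less often.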